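Student: If I quote a barrier for this cycloaddition, how much does the number depend on the level I name with it?

Tutor: Let us start with the two molecules as drawn. The first, `[CH:4]#[N+:8][NH-:2]`, is a chain of three heavy atoms. C4 at one end bears a hydrogen and is triply bonded to N8, which carries the formal positive charge. N2 at the other end bears a hydrogen and the formal negative charge. The second molecule, `COC[C:3]#[CH:6]`, is a terminal alkyne. C6 carries only a hydrogen, while C3 carries a methylene group that leads on to a methoxy group. So one end of the alkyne is bare and the other is substituted.

Now look at the product, `COC[c:3]1[nH:2][n:8][cH:4][cH:6]1`. Two bonds form: C4-C6 is a new bond, and N2-C3 is a new bond. The substituted carbon C3 is therefore joined to the nitrogen that keeps its hydrogen, and the bare carbon C6 is joined to C4. At the saddle point the reacting atoms form a ring of five atoms.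

The saddle point and the minima on both sides were optimised at B3LYP-D3(BJ)/def2-SVP; every other level is a single point on those geometries. How high is the climb from the two separate molecules, and what does each further level make of it? One convention before any energy: unless something else is named, an energy here is an electronic energy at B3LYP-D3(BJ)/def2-SVP in the gas phase, and a barrier is counted from the separated molecules.

At the geometry's own level the calculation finds a 4.4 kcal/mol barrier in electronic energy above the separated molecules at B3LYP-D3(BJ)/def2-SVP in the gas phase. The other side of the step lies at a reaction energy of -112.8 kcal/mol in electronic energy between the separate, relaxed molecules of the two sides at B3LYP-D3(BJ)/def2-SVP in the gas phase.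

Next we keep the same name of functional and dispersion term and take the other basis set. The single points yield a 3.0 kcal/mol barrier in electronic energy above the separated molecules at B3LYP-D3(BJ)/6-31G(d)//B3LYP-D3(BJ)/def2-SVP in the gas phase. Against the starting level, in electronic energy in the gas phase, the change from B3LYP-D3(BJ)/def2-SVP to B3LYP-D3(BJ)/6-31G(d)//B3LYP-D3(BJ)/def2-SVP lowers the barrier, counted from the separated molecules, by 1.4 kcal/mol.

Then comes the level of that basis set whose name lacks the dispersion term. Here the result is a 7.5 kcal/mol barrier in electronic energy above the separated molecules at B3LYP/6-31G(d)//B3LYP-D3(BJ)/def2-SVP in the gas phase. As for the shift, in electronic energy in the gas phase, the change from B3LYP-D3(BJ)/def2-SVP to B3LYP/6-31G(d)//B3LYP-D3(BJ)/def2-SVP raises the barrier, counted from the separated molecules, by 3.1 kcal/mol.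

The remaining level differs in both parts of its name. For it the computed value is a 9.2 kcal/mol barrier in electronic energy above the separated molecules at ωB97X-D/def2-TZVP//B3LYP-D3(BJ)/def2-SVP in the gas phase, and beside it stands a reaction energy of -113.0 kcal/mol in electronic energy between the separate, relaxed molecules of the two sides at ωB97X-D/def2-TZVP//B3LYP-D3(BJ)/def2-SVP in the gas phase. Set against the level of the geometry, in electronic energy in the gas phase, the change from B3LYP-D3(BJ)/def2-SVP to ωB97X-D/def2-TZVP//B3LYP-D3(BJ)/def2-SVP raises the barrier, counted from the separated molecules, by 4.8 kcal/mol.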